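What has to happen to the bonds in `C[C@@H:6]1[CH:1]=[C:3](Br)[CH2:8][N:9]=[N:2]1>>C/[CH:6]=[CH:1]\[C:3](Br)=[CH2:8].[N:9]#[N:2]`, and how high is the barrier?

Two bonds have to break, C6-N2 and C8-N9. As drawn, from left to right, this step is a retro-Diels-Alder loss of dinitrogen from a 3,6-dihydropyridazine to a diene. The reactant is a six-membered ring of four carbons and two nitrogens, with a double bond between N2 and N9 and another between C1 and C3. C6, a stereocentre bonded to N2, bears a methyl group and one hydrogen. C8, bonded to N9, is a methylene carbon. C3 carries the bromine, and C1 carries one hydrogen. In the product the ring is gone: C6-C1 rises to a double bond, drawn cis, C3-C8 rises to a double bond, and C1-C3 drops to a single bond. This open diene ends in a methylene group at C8 and a methyl-bearing carbon at C6. N9-N2 rises to a triple bond and leaves as dinitrogen.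

Barriers from the reactant at its lowest located minimum, in electronic energy, in the gas phase, on geometries optimised at B3LYP-D3(BJ)/def2-SVP. This step's barrier reads 12.8 kcal/mol at B3LYP-D3(BJ)/def2-SVP and 11.0 kcal/mol at B3LYP-D3(BJ)/def2-TZVP, a move by -1.8 kcal/mol. The 337 steps of its class computed alike show -1.7 kcal/mol in the median for that change, eight of ten between -2.0 kcal/mol and -1.2 kcal/mol: this step lies inside that span. For a next step of this class computed alike, add the class's median to its barrier at B3LYP-D3(BJ)/def2-SVP and allow 0.5 kcal/mol either way for the barrier at B3LYP-D3(BJ)/def2-TZVP: it held in eight of ten or more of these steps. If nothing is added, this step's barrier at B3LYP-D3(BJ)/def2-SVP is 1.8 kcal/mol off the one at B3LYP-D3(BJ)/def2-TZVP; the sum with the median, 11.1 kcal/mol, is 0.1 kcal/mol off, within the allowance. This step is itself among the 337 steps counted.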